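The forecaster saw the drawn structures, the bonds that change, the level and the medium. It saw no number from the calculation. It could read which atoms are joined on each side of the arrow, but it could see no energy, no length and no charge.

The drawing is this: `C[S@:7]([CH2:6][CH:5]=[CH2:8])=[N:4]S(=O)(=O)C(F)(F)F>>C[S:7][N:4](S(=O)(=O)C(F)(F)F)[CH2:8][CH:5]=[CH2:6]`.

The step drawn here, read from left to right, is a [2,3] rearrangement of an allyl sulfilimine to an N-allyl sulfenamide.

On the left, S7 is bonded to a methyl group, to C6 of the allyl chain and, by a double bond, to N4, which bears the trifluoromethylsulfonyl group. The chain runs from C6 through C5 to C8, with its double bond drawn between C5 and C8. On the right, the sulfur-nitrogen bond is drawn single, and N4 carries the chain through C8. So C8-N4 forms and C6-S7 breaks, while C8-C5 drops to a single bond and C5-C6 rises to a double bond.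

Three questions arise from that drawing: how high the climb is, how long the two changing bonds are at the top, and how far the change has come there.

The forecaster reasoned that C6-S7 would be a weak bond and the new C8-N4 bond an ordinary one, and that the step would be strongly downhill. It reasoned that a strongly downhill step with a weak bond to break would pass through a transition state resembling the reactant. The forecaster concluded that the transition state would be early. It expected C6-S7 to be only modestly stretched there and C8-N4 to be still long. The forecaster argued that the trifluoromethylsulfonyl group would curb the nucleophilicity of nitrogen, and that this would help keep the forming bond long and add to the barrier. It thought that the intrinsic ease of the shift would pull the barrier back down.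

How high is the climb? Energies are given in electronic energy at ωB97M-V/def2-TZVP//B3LYP-D3(BJ)/def2-SVP in the gas phase and a barrier is counted from the reactant at its lowest located minimum, unless something else is named. On the geometries optimised at B3LYP-D3(BJ)/def2-SVP, the saddle point's and those of the minima on both sides, the barrier in electronic energy above the reactant at its lowest located minimum in the gas phase comes to 11.5 kcal/mol at B3LYP-D3(BJ)/def2-SVP, 16.8 kcal/mol at M06-2X/6-311+G(d,p), 20.4 kcal/mol at M06-2X/def2-TZVP, 14.7 kcal/mol at PBE0-D3(BJ)/def2-SVP and 21.3 kcal/mol at ωB97M-V/def2-TZVP. The blind forecast of 17.0 kcal/mol for the barrier in electronic energy above the reactant at its lowest located minimum at ωB97M-V/def2-TZVP//B3LYP-D3(BJ)/def2-SVP in the gas phase proved 4.3 kcal/mol too low.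

How long is the breaking bond at the top? The path starts from C6-S7 measuring 1.89 Å at the reactant end of the path and reaches C6-S7 measuring 2.45 Å at the transition state. The forecast of 2.35 Å for C6-S7 proved 0.10 Å too short, which counts as a hit.

And the forming bond? The path ends with C8-N4 measuring 1.48 Å at the product end of the path and passes through C8-N4 measuring 2.31 Å at the transition state. The forecast of 2.25 Å for C8-N4 proved 0.06 Å too short, which counts as a hit.

What happens inside the allyl chain at the saddle point? Bond orders are Wiberg bond orders in the IAO basis and charges are IAO charges, at B3LYP-D3(BJ)/def2-SVP. The optimised structure has C5-C6 with a bond order of 1.44 at the transition state and C8-C5 with a bond order of 1.53.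

Where do the charges go on the bond that breaks? The calculation assigns a charge of 0.88 e on S7 at the reactant end of the path, then a charge of 0.56 e on S7 at the transition state. At the carbon end it assigns a charge of -0.35 e on C6 at the reactant end of the path, then a charge of -0.25 e on C6 at the transition state.

How far has the change come at the top? The saddle point carries a single imaginary frequency of 235i cm-1. Of the stretching of the two forming and breaking bonds in the imaginary mode, C8-N4 makes up 61%. The computed structure has C8-N4 with a bond order of 0.27 at the transition state and C6-S7 with a bond order of 0.37. C8-N4 has made 27% of its change in bond order, and C6-S7 has made 55% of its change in bond order. At the transition state, C6-S7 is further along than C8-N4. The path runs in one stage, with a synchronicity of 0.67 at the transition state. The two forming and breaking bonds have made 41% of their change in bond order on average at the transition state. The blind forecast that the transition state would be early does not hold: the saddle point is central.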